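`O=[C:5]=[CH:6]F.FC(F)[CH:8]=[O:4]`

Two new bonds have to be made here: C6-C8 forms, and C5-O4 forms. Two double bonds give way to make room for them: C6-C5 drops to a single bond, and C8-O4 drops to a single bond. No bond is lost outright, and every atom of the two starting molecules ends up in the one product.

The starting molecules are `O=[C:5]=[CH:6]F` and `FC(F)[CH:8]=[O:4]`. In the monofluoro molecule, C5 is the central carbon of a short chain of double bonds: it is double-bonded to an unlabelled oxygen on one side and to C6 on the other. C6 is the end carbon of that chain, and it bears one fluorine and one hydrogen. In the difluoro molecule, C8 is the carbon of a formyl group, double-bonded to O4. C8 also carries one hydrogen and a difluoromethyl group, so the two fluorines of that molecule stand one carbon away from C8.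

The product is `O=[C:5]1[C@H:6](F)[C@@H:8](C(F)F)[O:4]1`, a cyclic ester whose ring has four members: three carbons and one oxygen. Going round the ring, C5 is joined to C6, C6 to C8, C8 to O4, and O4 back to C5. C5 keeps its unlabelled oxygen as the carbonyl group of the ester, and O4 is the ring oxygen. The fluorine stays on C6, which keeps its hydrogen as well. The difluoromethyl group stays on C8, which also keeps its hydrogen. C6 and C8 are neighbours in the ring, so the fluorine and the difluoromethyl group end up on adjacent carbons. As drawn, both of these ring carbons are stereocentres.

36 reactions that we have computed ourselves make up a card of this reaction's class: each, as drawn, a [2+2] cycloaddition of a ketene with a carbonyl compound to a beta-lactone, each with a path that joins its two ends; all of them pair a monosubstituted ketene with an aliphatic aldehyde, and vary in the group on the ketene's end carbon and in the group that bears the formyl group. A barrier counts from the separated molecules; all energies are electronic, at ωB97M-V/def2-TZVP//B3LYP-D3(BJ)/def2-SVP in the gas phase. The card's median barrier is 17.1 kcal/mol, and eight of ten of its barriers lie between 11.7 kcal/mol and 22.3 kcal/mol. The card's test on itself: each member is left out in turn and given the median of the others; the mean absolute error is 3.3 kcal/mol, and 44% of the estimates lie within two kcal/mol. This reaction's own estimate, made without it, is 17.2 kcal/mol. Computed for this reaction itself, the barrier is 11.3 kcal/mol. That lies under the lower end of the span of the card's middle eight tenths. The estimate missed by 5.9 kcal/mol, too high; that is larger than the card's mean error of 3.3 kcal/mol. At the saddle point, for C6-C8 the card's middle eight tenths run from 2.17 Å to 2.48 Å, the card's estimate is 2.31 Å, the calculated length 2.26 Å; for C5-O4 the card's middle eight tenths run from 1.66 Å to 1.99 Å, the card's estimate is 1.87 Å, the calculated length 2.00 Å. By how far its bonds have changed, this is an early transition state.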